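Let us start at the board with what is drawn. One partner is `C/[C:5](c1ccc(Br)cc1)=[S+:1]\[O-:3]`: C5 carries a methyl group and a bromophenyl ring and is double-bonded to S1, and S1, with its formal positive charge, carries O3, with its formal negative charge. The other partner is `FC(F)(F)[C:8]#[CH:4]`: a triple bond joins C8 and C4, with the trifluoromethyl group on C8 and a single hydrogen on C4. We have two unlike ends on each side, then. C5 holds two carbon groups and O3 holds none, and one alkyne carbon is substituted while the other is not.

What has to happen? C5 and O3 each need a new bond to an alkyne carbon, and S1 stays between them. Either way, the drawn product is a ring of five atoms: one sulfur, one oxygen and three carbons. There are two ways to do the pairing, and we name each by where the substituted alkyne carbon ends up. In the substituted carbon at carbon path, `C/[C:5](c1ccc(Br)cc1)=[S+:1]\[O-:3].FC(F)(F)[C:8]#[CH:4]>>C[C@:5]1(c2ccc(Br)cc2)[S:1][O:3][CH:4]=[C:8]1C(F)(F)F`, the new bonds are C5-C8 and O3-C4. In the substituted carbon at oxygen path, `C/[C:5](c1ccc(Br)cc1)=[S+:1]\[O-:3].FC(F)(F)[C:8]#[CH:4]>>C[C@:5]1(c2ccc(Br)cc2)[S:1][O:3][C:8](C(F)(F)F)=[CH:4]1`, the new bonds are C5-C4 and O3-C8. In both, C5-S1 drops to a single bond and C4-C8 drops to a double bond. What tells the two products apart is the neighbour of C5: in the one it is C8 with its trifluoromethyl group, in the other C4 with its hydrogen, and O3 takes the remaining alkyne carbon.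

The forecaster thought that the trifluoromethyl group would be pressed against both the methyl group and the aryl ring in the substituted carbon at carbon path. It expected that the slim O3 would tolerate that group easily. The forecaster argued that the trifluoromethyl group would drain electron density from the alkyne and leave the larger vacant-orbital lobe on C4. It took C5 for the electron-rich end of the dipole, probably mistakenly, since in a dipole of this kind that end is normally the oxygen, and from that premise it reasoned that C5 would pair best with C4. The forecaster expected that the substituted carbon at oxygen path would have the lower barrier, and it expected a clear gap between the two.

Unless something else is named, an energy here is an electronic energy at ωB97M-V/def2-TZVP on geometries from B3LYP-D3(BJ)/def2-SVP in the gas phase, and a barrier is counted from the separated molecules. The blind forecast that the substituted carbon at oxygen path would have the lower barrier does not hold: the barrier in electronic energy above the separated molecules at ωB97M-V/def2-TZVP//B3LYP-D3(BJ)/def2-SVP in the gas phase on the substituted carbon at oxygen path, 19.3 kcal/mol, is higher than that on the substituted carbon at carbon path, 17.2 kcal/mol. On the size of the separation, the blind forecast of 3.5 kcal/mol for the gap by which the substituted carbon at oxygen path would lie below the other, both barriers taken in electronic energy above the separated molecules at ωB97M-V/def2-TZVP//B3LYP-D3(BJ)/def2-SVP in the gas phase, came out 5.6 kcal/mol too large.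

Now we go to the structures behind those barriers. In both paths the reacting atoms form a ring of five atoms at the transition state, and what we want to read there is the state of the two forming bonds. Bond orders are Wiberg bond orders in the IAO basis, at B3LYP-D3(BJ)/def2-SVP.

For the pairing of C5 with C8, the optimised structure has C5-C8 at 2.40 Å and O3-C4 at 1.99 Å at the transition state of the substituted carbon at carbon path. C5-C8 stands at 25% of its change in bond order, and O3-C4 stands at 32% of its change in bond order.

Now we move across the board to the pairing of C5 with C4, where the optimised structure has C5-C4 at 2.25 Å and O3-C8 at 2.08 Å at the transition state of the substituted carbon at oxygen path. C5-C4 stands at 31% of its change in bond order, and O3-C8 stands at 28% of its change in bond order. Taking the two structures as a pair, the transition state is early in both paths.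

Where do the two paths stand when we set them side by side? The substituted carbon at carbon path is favoured over the substituted carbon at oxygen path, of the paths computed, and the barrier in electronic energy above the separated molecules at ωB97M-V/def2-TZVP//B3LYP-D3(BJ)/def2-SVP in the gas phase of the substituted carbon at oxygen path lies 2.1 kcal/mol above that of the substituted carbon at carbon path.

Next we look at the two ring products on the right of the arrows. The reaction energy in electronic energy between the separate, relaxed molecules of the two sides at ωB97M-V/def2-TZVP//B3LYP-D3(BJ)/def2-SVP in the gas phase on the substituted carbon at oxygen path, -51.9 kcal/mol, is higher than that on the substituted carbon at carbon path, -54.5 kcal/mol.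

Finally, for the same two transition states, the barrier in electronic energy above the separated molecules at B3LYP-D3(BJ)/def2-SVP in the gas phase on the substituted carbon at carbon path, 6.6 kcal/mol, is lower than that on the substituted carbon at oxygen path, 10.5 kcal/mol.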